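What does this step cost? I write it down first: `c1cc(c(OC)cc1Cl)C(=O)N(C[CH:5]=[CH2:7])c1c(OC(=O)c2ccc(cc2OC)Cl)cc(c[c:2]1)C(F)(F)F>>c1(OC)cc(ccc1C(=O)Oc1c2[c:2]([C@@H:5](CN2C(=O)c2ccc(cc2OC)Cl)[CH2:7])cc(c1)C(F)(F)F)Cl`. What happens here is an attack of an aryl radical on an allyl group that closes a five-membered ring.

Now I read the drawing. In the reactant, C2 is an aryl ring carbon with an open valence and no hydrogen. Its neighbour in the ring carries the nitrogen. That nitrogen holds three groups: the allyl group, an amide carbonyl and the aryl ring itself. The ring carbon on the far side of that neighbour carries the ester oxygen, and a trifluoromethyl group sits on the same ring. In the allyl group, C5 is the inner alkene carbon and C7 is the methylene end.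

I list the changes. One bond forms: C5-C2. C7-C5 turns into a single bond. In the product the open valence is on C7, and C5 is a ring atom.

Two questions come next. How far apart are C5 and C2 in the transition structure? Has C7-C5 moved off its reactant length there?

In the calculation I find a C5-C2 length of 2.33 Å at the saddle, and beside it C7-C5 measuring 1.35 Å at the saddle. For comparison I take C7-C5 measuring 1.32 Å at the path's reactant end. Then I set down C5-C2 measuring 1.52 Å at the path's end and C7-C5 measuring 1.49 Å in the path's last minimum.

Now the energy. I commit to one setting: barriers start from the minimum at the start of the path, in gas-phase free energy (298 K and 1 atm, low modes after Grimme). Behind the energies and structures stands a neural network potential named OrbMol v2.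

How high is the step? The computation finds a barrier that comes to 4.0 kcal/mol. And where does the step land? I read a reaction energy that comes to -33.7 kcal/mol between the path's two minima. The path was traced from a single starting conformer. The potential approximates ωB97M-V in def2-TZVPD.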